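How far along its path does the saddle point lie in `CC(C)(C)[C:9]#[N+:4][CH2-:7].FC(F)(F)[C:8]#[N:3]>>CC(C)(C)[C:9]1=[N:4][CH2:7][N:3]=[C:8]1C(F)(F)F`, and does this step go with the others of its class?

Two bonds have to be made, C9-C8 and C7-N3, and none breaks outright; C8-N3 drops to a double bond. Let us read all of this off the structures, atom by atom. On the left stand the nitrile ylide `[CH2-][N+]#CC(C)(C)C` and the nitrile `N#CC(F)(F)F`, and on the right stands the product `CC(C)(C)C1=NCN=C1C(F)(F)F`. The step drawn here, read from left to right, is a 1,3-dipolar cycloaddition of a nitrile ylide to a nitrile.

Take the ylide to begin with. Its reacting part is a chain of three atoms: C9, N4 and C7. C9 is joined to N4 by a triple bond, and N4 is joined to C7 by a single bond as drawn. N4 carries the formal positive charge and C7 the formal negative charge. C7 is a methylene end, with two hydrogens and no other group. C9 bears a tert-butyl group, whose quaternary carbon stands directly on it.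

Now the nitrile. Its reacting part is the triple bond between C8 and N3. C8 bears a trifluoromethyl group, so three fluorines sit on the carbon next to it. N3 is the bare end of the molecule, with no group on it.

Next, see how the ends pair up. C9, the tert-butyl end of the ylide, meets C8, the trifluoromethyl end of the nitrile. C7, the methylene end, meets N3.

The product has a five-membered ring, and going round it you pass C9, N4, C7, N3 and C8. Both groups stay where they were, so the tert-butyl group on C9 and the trifluoromethyl group on C8 now stand on neighbouring ring atoms. C9 has a double bond to N4, and C8 has a double bond to N3. C7 is still a methylene, now placed between the two nitrogens with a single bond to each. The product carries no formal charges.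

A bond's progress is the share made of its change in Wiberg bond order from end to end of the path; the energies, electronic, in the gas phase, at B3LYP-D3(BJ)/def2-SVP, count from the complex of the two partners. 1.8 kcal/mol is the barrier, -63.0 kcal/mol the reaction energy. The saddle point in numbers: C9-C8 2.27 Å (bond order 0.26) and C7-N3 2.55 Å (bond order 0.16). The 32 steps of its class, computed alike, have a median of 23% for how far the two forming bonds have come at the saddle point, and eight of ten lie between 18% and 24%; here it is 17% on the mean: this step lies at the lower edge of that span, within a point of its end. These steps split at their median reaction energy, -57.0 kcal/mol: the more downhill half has its saddle points at a median of 22%, the other half at 24%: in this class the bonds have come less far at the saddle points of the more downhill steps; this step is of the more downhill half. Taken class by class, 154 classes computed alike: the classes' saddle points lie at a median of 26% in the third with the most downhill median reaction energies (-108.0 kcal/mol to -35.0 kcal/mol), 39% in the middle third, 51% in the third at the uphill end (-10.0 kcal/mol to +38.3 kcal/mol); this step's class, at -57.0 kcal/mol, belongs to the first third; for related steps textbooks know this direction, the more downhill the earlier the saddle point, as the Hammond postulate. On a next step of this step's class allow for 5 points to either side of the class's median: eight of ten or more of its steps lie within that; less far the more downhill that next step is.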